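In `C[C:9]#[N+:1][N-:3][C:2](c1cccc(C(F)(F)F)c1)=[O:7]>>C[c:9]1[n:1][n:3][c:2](-c2cccc(C(F)(F)F)c2)[o:7]1`, a methyl group sits on C9 and a benzene ring carrying a trifluoromethyl group in the meta position sits on C2.

The step drawn here, read from left to right, is a ring closure of an N-acyl nitrile imine to a 1,3,4-oxadiazole.

The reactant is one open-chain molecule, and its reacting part is a chain of five atoms running from C9 through N1, N3 and C2 to O7. C9 is tied to N1 by a triple bond. N1 carries a formal plus charge and N3 a formal minus charge, and these two nitrogens sit side by side. C2 is a carbonyl carbon, with O7 as its doubly bonded oxygen, and N3 links this carbonyl group to the chain. The two ends of the chain, C9 and O7, are the atoms that meet. The product is again one molecule, a five-membered ring of C9, N1, N3, C2 and O7, with no formal charge on any atom. C9-O7 is the new bond, and it closes the ring. No bond between two atoms is gone in the drawing; what remains is a change of bond type. With the ring written in alternating single and double bonds, C9-N1 is a double bond where the reactant has a triple bond. C2-O7 drops to a single bond, and O7 is now a ring oxygen joined to both C2 and C9. N3-C2 rises to a double bond.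

The level is B3LYP-D3(BJ)/def2-SVP in the gas phase, for geometries and harmonic frequencies too; in this class one molecule becomes another; for both reaction energies the reactant side's energy is taken off the product side's: a difference between the reactant and the product, each at its lowest located minimum. This step has an electronic reaction energy of -31.0 kcal/mol; with zero-point energy it stands at -29.3 kcal/mol: a correction of +1.7 kcal/mol. The correction is a change in zero-point energy, the energy that every vibration keeps even at absolute zero: as many molecules leave as entered, and what changes is how stiff the vibrations are. Over all 14,077 computed steps in which one molecule becomes another, whatever their class, none larger than 26 non-hydrogen atoms, around a median of 0.0 kcal/mol, four in five of the corrections lie from -0.9 kcal/mol to +1.8 kcal/mol; a step of an unknown class can go by its electronic reaction energy alone, give or take 1.8 kcal/mol. +1.6 kcal/mol is the median correction of 134 counted steps of this one class; four in five of them lie from +1.5 kcal/mol to +1.9 kcal/mol; this step's own correction lies inside that range. On a further step of the class the estimate of the reaction energy with zero-point energy is its electronic reaction energy plus 1.6 kcal/mol, give or take 0.3 kcal/mol (how far that range reaches from its median); a margin here is on the correction alone, not on the reaction energy's own accuracy. Here the rule by the count of molecules leaves -31.0 kcal/mol as it stands, and the calculation gives -29.3 kcal/mol: a gap of 1.7 kcal/mol, inside that rule's margin of 1.8 kcal/mol. The class's rule, worked likewise: -31.0 kcal/mol plus 1.6 kcal/mol gives -29.4 kcal/mol, 0.1 kcal/mol from the computed -29.3 kcal/mol, inside the class's margin of 0.3 kcal/mol; of the two the class's rule lands nearer. On the same geometries the more reliable ωB97M-V/def2-TZVP gives this step an electronic reaction energy of -39.2 kcal/mol.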